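Before any energy is quoted, what do the drawn structures say? In `C1CC1[C:1]#[N+:3][O-:7]` the carbon C1 carries a cyclopropyl ring on one side and is triply bonded to N3 on the other, and N3 bears the formal positive charge while O7 bears the negative one. In `CO/[CH:4]=[CH:8]/C=O` the alkene carbon C4 carries a methoxy group and its neighbour C8 carries an aldehyde group. The product `CO[C@H:4]1[C:1](C2CC2)=[N:3][O:7][C@@H:8]1C=O` tells which ends meet. C1-C4 forms and O7-C8 forms, so the cyclopropyl-bearing carbon ends up next to the methoxy-bearing one, and the oxygen ends up on the carbon that holds the aldehyde. C1-N3 drops to a double bond and C4-C8 drops to a single bond. At the saddle point the reacting atoms form a ring of five atoms, with the aldehyde carbonyl group s-cis to the reacting C4-C8 double bond.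

How high is this saddle point, and how does the answer depend on who is asked? A number needs its convention stated beforehand: the level is B3LYP-D3(BJ)/def2-SVP in the gas phase and the energies are given in electronic energy, unless something else is named; a barrier is counted from the separated molecules. All structures were optimised at that level, and every other level named below is a single point on those structures. With this settled, the step has a barrier of 10.5 kcal/mol in electronic energy above the separated molecules at B3LYP-D3(BJ)/def2-SVP in the gas phase. The other side of the step lies at a -30.0 kcal/mol reaction energy in electronic energy between the separate, relaxed molecules of the two sides at B3LYP-D3(BJ)/def2-SVP in the gas phase.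

What remains when the dispersion term is taken away? The calculation then returns a barrier of 18.7 kcal/mol in electronic energy above the separated molecules at B3LYP/def2-SVP//B3LYP-D3(BJ)/def2-SVP in the gas phase, with a -22.4 kcal/mol reaction energy in electronic energy between the separate, relaxed molecules of the two sides at B3LYP/def2-SVP//B3LYP-D3(BJ)/def2-SVP in the gas phase. Stated as a difference, at B3LYP-D3(BJ)/def2-SVP, in electronic energy, the D3(BJ) dispersion term lowers the barrier, counted from the separated molecules, by 8.2 kcal/mol.

What does the other basis set say, with the dispersion term kept? Here the step shows a barrier of 9.2 kcal/mol in electronic energy above the separated molecules at B3LYP-D3(BJ)/6-31G(d)//B3LYP-D3(BJ)/def2-SVP in the gas phase, beside a -33.6 kcal/mol reaction energy in electronic energy between the separate, relaxed molecules of the two sides at B3LYP-D3(BJ)/6-31G(d)//B3LYP-D3(BJ)/def2-SVP in the gas phase. Against the geometry's own level, in electronic energy in the gas phase, the change from B3LYP-D3(BJ)/def2-SVP to B3LYP-D3(BJ)/6-31G(d)//B3LYP-D3(BJ)/def2-SVP lowers the barrier, counted from the separated molecules, by 1.3 kcal/mol.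

And with the remaining level, which keeps the basis set of the geometry? The single points yield a barrier of 10.3 kcal/mol in electronic energy above the separated molecules at PBE0-D3(BJ)/def2-SVP//B3LYP-D3(BJ)/def2-SVP in the gas phase, along with a -35.9 kcal/mol reaction energy in electronic energy between the separate, relaxed molecules of the two sides at PBE0-D3(BJ)/def2-SVP//B3LYP-D3(BJ)/def2-SVP in the gas phase. For the barrier, in electronic energy in the gas phase, the change from B3LYP-D3(BJ)/def2-SVP to PBE0-D3(BJ)/def2-SVP//B3LYP-D3(BJ)/def2-SVP moves the barrier, counted from the separated molecules, by 0.2 kcal/mol, which counts as about the same.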